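Where along its path does the saddle point of this silyl step lie, and how does it stand among the steps of its kind?

Start with the bonds that have to be made and broken, and take them from the drawn reaction: `C[C:1](=[O:8])[C@@H:5](CC#N)[Si:7](C)(C)C>>C/[C:1]([O:8][Si:7](C)(C)C)=[CH:5]/CC#N`. Si7-O8 forms and Si7-C5 breaks. Two further bonds change their order as drawn: C5-C1 rises to a double bond and C1-O8 drops to a single bond. The step drawn here, read from left to right, is a 1,3-shift of a silyl group from carbon to oxygen.

Now go through the reactant atom by atom. C1 is the carbonyl carbon of a ketone. It carries a methyl group, its double bond to O8 and a single bond to C5. C5 is the carbon next to that carbonyl, and it carries four different groups: C1, Si7, one hydrogen and a cyanomethyl chain, which is a methylene group ending in a cyano group. C5 is therefore a stereocentre in the reactant, and the drawing gives it one definite configuration. Si7 is the silicon of a trimethylsilyl group, with three methyl groups on it beside its bond to C5. In the reactant, O8 is bonded to C1 alone.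

Next, the product. Every atom of the reactant is still there, joined differently, so the two structures are isomers: one molecule goes in and one comes out. Si7 keeps its three methyl groups, and its fourth bond now goes to O8. O8 stands between C1 and Si7, which makes the product a silyl enol ether. C1 keeps its methyl group. C5 keeps its hydrogen and its cyanomethyl chain, has three neighbours in the product and is no stereocentre there.

Follow the silicon through the step. C5, C1 and O8 stay joined as one chain from reactant to product, and Si7 moves from one end of that chain to the other. The methyl groups and the cyano group stand outside the change, because none of their bonds is among those that are made, broken or altered in order.

How far a bond has come means the share that it has made of its change in Wiberg bond order between the path's two ends; energies are electronic, at B3LYP-D3(BJ)/def2-SVP, in the gas phase, counted from the minimum at the reactant end of the path. 38.1 kcal/mol up to the saddle point, -8.8 kcal/mol from end to end of the path. At the saddle point Si7-O8 measures 1.98 Å (bond order 0.41) and Si7-C5 measures 2.36 Å (bond order 0.35). There the two forming and breaking bonds have come 55% of their way on the mean; in its class, 56 steps computed alike, the median is 54% and eight of ten lie between 52% and 55%: this step lies at the upper edge of that span, within a point of its end. Of these steps the half with a reaction energy of -7.7 kcal/mol or under has its saddle points at a median of 54%, the other half at 54%: within a point of each other: in this class the two halves do not part; this step is of the more downhill half. Three classes computed alike, in the order of their median reaction energies, each with that median and with the median of how far the bonds have come at its saddle points: an addition of a singlet carbene to an alkyne (a cyclopropene forms), 83 steps: -66.5 kcal/mol, 25%; this step's class, 56 steps: -7.7 kcal/mol, 54%; a retro-hetero-Diels-Alder loss of sulfur dioxide from a sultine to a diene, 63 steps: +7.4 kcal/mol, 56%. Within 2 points of the median of this step's class: there lie eight of ten or more of its steps, and so much a next step of the class has to allow for.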